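In `C[C:9]1=[CH:3]C[CH:8]=[CH:2]1.FC(F)[CH:4]=[O:1]>>C[C:9]1=[CH:2][C@@H:8]2C[C@H:3]1[C@H:4](C(F)F)[O:1]2`, the aldehyde carbon C4 carries a difluoromethyl group and is double-bonded to O1. On the five-membered ring, C3 and C8 are the end carbons of the diene, C9 carries a methyl group, and a ring methylene joins C3 and C8. The step drawn here, read from left to right, is a hetero-Diels-Alder reaction of a diene with a heterodienophile. C3-C4 and C8-O1 form. C9-C2 rises to a double bond, while C3-C9, C2-C8 and C4-O1 each drop to a single bond.

The forecaster reasoned that the difluoromethyl group would pull electron density away and would make this aldehyde a better partner than a simple alkyl aldehyde. The methyl group on C9 was thought to help slightly as well. The forecaster assumed that the ring would hold the diene ready at no conformational cost. The forecaster expected the strong carbonyl pi bond to hold the barrier up. Trading a carbonyl pi bond and a carbon-carbon pi bond for two sigma bonds should run downhill. The forecaster thought the strong carbonyl pi bond and the bridged product would make that gain smaller than in an all-carbon cycloaddition.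

How high is the step, then? Unless something else is named, an energy here is an electronic energy at ωB97M-V/def2-TZVP on geometries from B3LYP-D3(BJ)/def2-SVP in the gas phase and a barrier is counted from the separated molecules. The transition state is endo, its reacting atoms forming a ring of six. The calculation arrives at a barrier that comes to 11.2 kcal/mol above the separated molecules, in electronic energy at ωB97M-V/def2-TZVP//B3LYP-D3(BJ)/def2-SVP in the gas phase. The blind forecast of 25.0 kcal/mol for the barrier in electronic energy above the separated molecules at ωB97M-V/def2-TZVP//B3LYP-D3(BJ)/def2-SVP in the gas phase came out 13.8 kcal/mol too high.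

Now the same saddle point in other kinds of energy. Next comes a barrier that comes to 13.5 kcal/mol above the separated molecules, in electronic energy with zero-point energy at ωB97M-V/def2-TZVP//B3LYP-D3(BJ)/def2-SVP in the gas phase. Enthalpy comes in with a barrier that comes to 12.6 kcal/mol above the separated molecules, in enthalpy at ωB97M-V/def2-TZVP//B3LYP-D3(BJ)/def2-SVP in the gas phase.

The figure that goes into a rate is the full cost of reaching the transition state from the starting molecules, with heat and disorder both counted. The first such figure is a barrier that comes to 27.3 kcal/mol above the separated molecules, in free energy (harmonic, 1 atm) at ωB97M-V/def2-TZVP//B3LYP-D3(BJ)/def2-SVP in the gas phase. Another treatment of the low modes gives a barrier that comes to 27.4 kcal/mol above the separated molecules, in free energy (low modes after Grimme, 1 atm) at ωB97M-V/def2-TZVP//B3LYP-D3(BJ)/def2-SVP in the gas phase. A change of standard state gives a barrier that comes to 25.4 kcal/mol above the separated molecules, in free energy (harmonic, 1 M) at ωB97M-V/def2-TZVP//B3LYP-D3(BJ)/def2-SVP in the gas phase. The same change on the other treatment gives a barrier that comes to 25.5 kcal/mol above the separated molecules, in free energy (low modes after Grimme, 1 M) at ωB97M-V/def2-TZVP//B3LYP-D3(BJ)/def2-SVP in the gas phase.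

Where does the step lead? The path ends on a -15.2 kcal/mol reaction energy between the minima at the two ends of the path, in electronic energy at ωB97M-V/def2-TZVP//B3LYP-D3(BJ)/def2-SVP in the gas phase. The method used for the geometries shows a -11.3 kcal/mol reaction energy between the minima at the two ends of the path, in electronic energy at B3LYP-D3(BJ)/def2-SVP in the gas phase. The separate molecules give a -20.4 kcal/mol reaction energy between the separate, relaxed molecules of the two sides, in electronic energy at ωB97M-V/def2-TZVP//B3LYP-D3(BJ)/def2-SVP in the gas phase. The blind forecast of -15.0 kcal/mol for the reaction energy in electronic energy between the separate, relaxed molecules of the two sides at ωB97M-V/def2-TZVP//B3LYP-D3(BJ)/def2-SVP in the gas phase came out 5.4 kcal/mol too high.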